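Notes on the azide step. What the forecaster had: the two structures, the bonds that change, the level, the medium and the quantities to guess. What it lacked: every number of the calculation.

The step as drawn: `Clc1ccc([N:4]=[N+:1]=[N-:2])cc1.O=[N+]([O-])[C:5]1=[CH:8]CCC1>>O=[N+]([O-])[C@:5]12CCC[C@H:8]1[N:2]=[N:1][N:4]2c1ccc(Cl)cc1`

As drawn, from left to right, this step is a 1,3-dipolar cycloaddition of an azide to an alkene.

Partner A is `[N-:2]=[N+:1]=[N:4]c1ccc(Cl)cc1`, which bears N1, N2 and N4, and partner B is `O=[N+]([O-])[C:5]1=[CH:8]CCC1`, which bears C5 and C8.

Reading the drawing: N4 carries the para-chlorophenyl ring, N1 is the middle nitrogen and N2 the terminal one. The nitro group sits on C5, and C8 is its neighbour bearing one hydrogen, in a ring of five carbons. N4-C5 and N2-C8 form, so a new ring of five atoms closes from N4, N1, N2, C8 and C5.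

The forecaster reasoned that the nitro group on C5 would make the alkene strongly electron poor. It reasoned that the controlling interaction would run from the azide's occupied orbital into the alkene's empty orbital. The forecaster thought the first should be largest on N2 (a mistake, since an azide's HOMO is larger on the substituted nitrogen, here N4) and the second largest on C8. The forecaster concluded that N2-C8 should be clearly shorter than N4-C5 at the transition state. It reasoned that the nitro-bearing C5 and the aryl group on N4 would also keep N4-C5 long. The forecaster thought the nitro group would speed the electronic step. It expected the substituted centre at C5 and the fused product to cancel part of that benefit. The forecaster guessed a barrier above the complex from that balance, and it guessed one length for each forming bond. The forecaster pictured a central transition state, with both bonds partly formed and neither close to its final length.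

Now the calculation. The path has a single stage.

Geometry comes next. The optimised saddle point has N2-C8 at 2.03 Å at the transition state. The forecast of 2.05 Å for N2-C8 was 0.02 Å too long, which counts as a hit. The other forming bond comes out as N4-C5 at 2.20 Å. The forecast of 2.45 Å for N4-C5 was 0.25 Å too long. For scale, the closed ring has N2-C8 at 1.47 Å at the product end of the path and N4-C5 at 1.44 Å.

By bond order is meant the Wiberg bond order in the IAO basis, by charge the IAO charge, at B3LYP-D3(BJ)/def2-SVP. The forming pair has N2-C8 with a bond order of 0.42 at the transition state and N4-C5 with a bond order of 0.28. Inside the partners, the saddle point has N4-N1 with a bond order of 1.40, N2-N1 with a bond order of 2.07 and C5-C8 with a bond order of 1.42. Progress along each new bond: N2-C8 stands at 42% of its change in bond order, and N4-C5 stands at 28% of its change in bond order. On average the two forming bonds stand at 35% of their change in bond order. The two new bonds also give a synchronicity of 0.80 at the transition state. On the position of the saddle point, the blind forecast that the transition state would be central does not hold: the transition state is early.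

Charges, atom by atom. On the azide, the optimised structures give N4 with a charge of -0.25 e at the reactant end of the path, beside N4 with a charge of -0.17 e at the transition state. The terminal nitrogen has N2 with a charge of -0.17 e at the reactant end of the path, beside N2 with a charge of -0.14 e at the transition state. On the alkene, the substituted carbon has C5 with a charge of 0.03 e at the reactant end of the path, beside C5 with a charge of 0.06 e at the transition state. Its neighbour has C8 with a charge of -0.10 e at the reactant end of the path, beside C8 with a charge of -0.11 e at the transition state. Per partner, the saddle point carries a net charge of -0.01 e on partner A at the transition state and a net charge of 0.01 e on partner B at the transition state.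

On to the energies. Energies are given in free energy (low modes after Grimme, 1 atm) at ωB97M-V/def2-TZVP//B3LYP-D3(BJ)/def2-SVP in the gas phase and a barrier is counted from the complex of the two partners, unless something else is named. For the frontier orbitals, the gap from the HOMO of partner B to the LUMO of partner A at B3LYP-D3(BJ)/def2-SVP, 6.3 eV, is larger than the gap from the HOMO of partner A to the LUMO of partner B at B3LYP-D3(BJ)/def2-SVP, 4.0 eV.

Reaching the saddle-point shapes has a price: 22.6 kcal/mol of electronic energy to distort partner A into its transition-state shape at B3LYP-D3(BJ)/def2-SVP in the gas phase. The other side of the ledger has 8.1 kcal/mol of electronic energy to distort partner B into its transition-state shape at B3LYP-D3(BJ)/def2-SVP in the gas phase. Between the deformed molecules stands an electronic interaction energy of -22.4 kcal/mol between the two distorted partners at the transition state at B3LYP-D3(BJ)/def2-SVP in the gas phase. Over the whole step, the calculation has a -21.6 kcal/mol reaction energy between the minima at the two ends of the path, in free energy (low modes after Grimme, 1 atm) at ωB97M-V/def2-TZVP//B3LYP-D3(BJ)/def2-SVP in the gas phase. On the climb itself, an electronic view comes with a barrier that comes to 8.4 kcal/mol above the separated molecules, in electronic energy at B3LYP-D3(BJ)/def2-SVP in the gas phase. The height to judge is a barrier that comes to 24.4 kcal/mol above the complex of the two partners, in free energy (low modes after Grimme, 1 atm) at ωB97M-V/def2-TZVP//B3LYP-D3(BJ)/def2-SVP in the gas phase. The blind forecast of 27.0 kcal/mol for the barrier in free energy (low modes after Grimme, 1 atm) above the complex of the two partners at ωB97M-V/def2-TZVP//B3LYP-D3(BJ)/def2-SVP in the gas phase was 2.6 kcal/mol too high.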